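`[H]/N=[CH:9]/[NH:4]N`

Bonds made and broken here run over four named atoms, H4, H9, C9 and N4: `[H]/N=[CH:9]/[NH:4]N>>[H][H].N=[C:9]=[N:4]N`. A hydrogen-hydrogen bond forms, a carbon-hydrogen bond breaks, a hydrogen-nitrogen bond breaks and a carbon-nitrogen single bond becomes a double bond: this pattern the step shares with the other members of its class, steps that start from one molecule, all from two public data sets, all recomputed at one level. Membership goes by the changing bonds and by which of them share an atom, not by what else the molecule bears; the largest member has 8 non-hydrogen atoms.

The reactant is one small open-chain molecule, its heavy atoms one carbon and three nitrogens. C9 bears H9, a double bond to an imine nitrogen with a hydrogen of its own, and a single bond to N4. N4 bears H4 and a single bond to the end nitrogen, an amino group with two hydrogens. H4 and H9 stand on neighbouring atoms, the two joined by N4-C9. As drawn, every species is neutral, with formal charges on none of its atoms. C9-H9 breaks, N4-H4 breaks, and H4-H9 forms, which gives a hydrogen molecule as one product. At the saddle point H4, H9, C9 and N4 form a ring of four atoms, in the sequence N4, H4, H9, C9. The other product is new in one bond: N4-C9 rises to a double bond, and C9, now bearing two double bonds, has one to each nitrogen beside it. N4 now bears that double bond and the amino group.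

Measured from the minimum at the reactant end of the path, the two barriers share one level, B3LYP-D3(BJ)/def2-SVP in the gas phase, which also gave geometries and harmonic frequencies; in this class one molecule passes through the saddle point. No vibration is ever at rest; what all of them keep at absolute zero is the zero-point energy, and its change enters the barrier. This step's barrier is 79.6 kcal/mol in electronic energy and 72.7 kcal/mol with zero-point energy: a correction of -6.9 kcal/mol. 50 steps of the class are counted: their median correction is -6.8 kcal/mol, and four of five run from -8.1 kcal/mol to -6.3 kcal/mol; this step's correction lies inside that range. With only the electronic barrier of a further step in hand: take off 6.8 kcal/mol, keep 1.3 kcal/mol as margin; at least four of five counted steps lay inside. What the median correction gives here, 72.8 kcal/mol, misses the computed 72.7 kcal/mol by 0.1 kcal/mol: inside the margin.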